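A sceptic starts at the frontier orbitals, and needs the step in front of them: `O=[N+]([O-])c1ccc([C:6]#[CH:4])cc1.C[B:1](C)[Cl:8]>>C[B:1](C)/[CH:4]=[C:6](/c1ccc([N+](=O)[O-])cc1)[Cl:8]`. Partner A is `[CH:4]#[C:6]c1ccc([N+](=O)[O-])cc1`, which bears C4 and C6, and partner B is `C[B:1](C)[Cl:8]`, which bears B1 and Cl8. The setting, unless another is named: electronic energy with zero-point energy, ωB97M-V/def2-TZVP//B3LYP-D3(BJ)/def2-SVP, the gas phase, with a barrier measured from the complex of the two partners. Which partner can give electrons to which? For the occupied levels, the calculation has the HOMO of partner A at -7.3 eV at B3LYP-D3(BJ)/def2-SVP and the HOMO of partner B at -7.8 eV at B3LYP-D3(BJ)/def2-SVP. The empty levels are the LUMO of partner A at -2.8 eV at B3LYP-D3(BJ)/def2-SVP and the LUMO of partner B at -0.7 eV at B3LYP-D3(BJ)/def2-SVP. Each occupied level has to be paired with the empty level across. The gap from the HOMO of partner A to the LUMO of partner B at B3LYP-D3(BJ)/def2-SVP, 6.6 eV, is larger than the gap from the HOMO of partner B to the LUMO of partner A at B3LYP-D3(BJ)/def2-SVP, 5.0 eV. Which way charge actually moves remains an open question.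

Now the drawing. C4 carries a hydrogen, and C6 carries the benzene ring with the nitro group opposite. B1 carries two methyl groups and Cl8. C4-B1 and C6-Cl8 form, and B1-Cl8 breaks. The triple bond C4-C6 ends as a double bond in the product. The step drawn here, read from left to right, is a haloboration of an alkyne, boron and the halogen adding to one side over four centres. Do the two new bonds grow at one pace? How much of the bond between boron and chlorine survives at the saddle point?

What has to be known is where the atoms stand there. The optimised structure has 1.68 Å for C4-B1 and 2.48 Å for C6-Cl8 and 2.04 Å for B1-Cl8 at the transition state. Lengths need a scale: the path opens with a B1-Cl8 distance of 1.79 Å at the reactant end of the path. It closes with a C4-B1 distance of 1.57 Å at the product end of the path and a C6-Cl8 distance of 1.76 Å. Progress needs a measure of its own. The charges are IAO charges and the bond orders are of Wiberg's kind, in the IAO basis, at B3LYP-D3(BJ)/def2-SVP. How far has each bond come? C4-B1 has made 68% of its change in bond order at the transition state, B1-Cl8 has made 42% of its change in bond order, and C6-Cl8 has made 22% of its change in bond order. At the transition state, C6-Cl8 is less advanced than C4-B1. And the position of the saddle point on the path? On average the three forming and breaking bonds stand at 44% of their change in bond order at the transition state, and this is a central transition state.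

Now the open question on charge: which way has it moved by this point? Partner A has given up 0.31 e of charge at the transition state, and partner B has taken up 0.31 e of charge at the transition state.

What does it cost to bend each partner into this shape? The electronic distortion energy of partner A at B3LYP-D3(BJ)/def2-SVP in the gas phase, 17.3 kcal/mol, is smaller than that of partner B, 29.4 kcal/mol. Against that cost stands the attraction of the bent partners, and the calculation puts it at an electronic interaction energy of -32.8 kcal/mol between the two distorted partners at the transition state at B3LYP-D3(BJ)/def2-SVP in the gas phase. How do these terms combine? The 17.3 kcal/mol of electronic energy to distort partner A, the 29.4 kcal/mol of electronic energy to distort partner B and the electronic interaction energy of -32.8 kcal/mol between them add up to the barrier of 13.9 kcal/mol in electronic energy above the separated molecules at B3LYP-D3(BJ)/def2-SVP in the gas phase. How high, then, is the step from its own starting complex? The answer is a 22.7 kcal/mol barrier in electronic energy with zero-point energy above the complex of the two partners at ωB97M-V/def2-TZVP//B3LYP-D3(BJ)/def2-SVP in the gas phase. Where does the step end? It closes with a -4.7 kcal/mol reaction energy in electronic energy with zero-point energy between the minima at the two ends of the path at ωB97M-V/def2-TZVP//B3LYP-D3(BJ)/def2-SVP in the gas phase.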